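Notes to self on the ring closure of `C/[N:1]=[N:7]/[N:8]=[C:2]=O` to `C[n:1]1[n:8]2[c:2](=O)[n:7]21`.

Bonds that have to be made: N8-N1 forms and N7-C2 forms. No bond is broken outright. In the drawings, N7-N1 drops to a single bond, and N8-C2 drops to a single bond too. The carbonyl oxygen on C2 and the methyl group on N1 stay where they are. In the open chain the order of atoms is N1, N7, N8, C2, so each new bond joins atoms that stand two places apart along the chain. The product as drawn is bicyclic: two three-membered rings that share the N7-N8 bond, one closed by N1 and the other by C2.

At the saddle point the reacting atoms form a ring of four atoms: N1, N7, N8 and C2. The saddle point and the minima on both sides of it were optimised at B3LYP-D3(BJ)/def2-SVP in the gas phase; every other level below is a single point on those structures.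

Open questions before any energy goes down. How high is the barrier for this closure? How does the value differ once the dispersion correction is left out of the energy? What does each of the two triple-zeta levels do to it?

Convention for these notes: energies are given in electronic energy at B3LYP-D3(BJ)/def2-SVP in the gas phase, unless something else is named, and a barrier is counted from the minimum at the reactant end of the path.

Shifts come ahead of the absolute values, starting with the level closest in name to the geometry's own. Set against B3LYP-D3(BJ)/def2-SVP, B3LYP/def2-SVP//B3LYP-D3(BJ)/def2-SVP moves the barrier, counted from the minimum at the reactant end of the path, by 0.5 kcal/mol, which counts as about the same, both in electronic energy in the gas phase. Next in line, set against B3LYP-D3(BJ)/def2-SVP, M06-2X/def2-TZVP//B3LYP-D3(BJ)/def2-SVP lowers the barrier, counted from the minimum at the reactant end of the path, by 2.9 kcal/mol, both in electronic energy in the gas phase. For the remaining level, set against B3LYP-D3(BJ)/def2-SVP, ωB97M-V/def2-TZVP//B3LYP-D3(BJ)/def2-SVP lowers the barrier, counted from the minimum at the reactant end of the path, by 5.4 kcal/mol, both in electronic energy in the gas phase.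

Now the barriers themselves, same order of levels, worth keeping side by side for later. According to the calculation, the barrier in electronic energy above the minimum at the reactant end of the path in the gas phase, always with the saddle point and the minima on both sides as optimised at B3LYP-D3(BJ)/def2-SVP, comes to 87.6 kcal/mol at B3LYP-D3(BJ)/def2-SVP, 88.1 kcal/mol at B3LYP/def2-SVP, 84.6 kcal/mol at M06-2X/def2-TZVP and 82.1 kcal/mol at ωB97M-V/def2-TZVP.

Reaction energies get their own paragraph, again level by level. How does the bicyclic product stand against the open chain? The optimisation level yields a reaction energy in electronic energy between the minima at the two ends of the path at B3LYP-D3(BJ)/def2-SVP in the gas phase that comes to 70.0 kcal/mol. The single point that leaves the dispersion correction out has a reaction energy in electronic energy between the minima at the two ends of the path at B3LYP/def2-SVP//B3LYP-D3(BJ)/def2-SVP in the gas phase that comes to 70.5 kcal/mol. Then comes a reaction energy in electronic energy between the minima at the two ends of the path at M06-2X/def2-TZVP//B3LYP-D3(BJ)/def2-SVP in the gas phase that comes to 61.3 kcal/mol. The list closes with a reaction energy in electronic energy between the minima at the two ends of the path at ωB97M-V/def2-TZVP//B3LYP-D3(BJ)/def2-SVP in the gas phase that comes to 61.5 kcal/mol.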